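What happens in `C[Si:9](C)(C)[N:5](c1cccc(Cl)c1)[CH:6]=[O:8]>>C[Si:9](C)(C)[O:8]/[CH:6]=[N:5]/c1cccc(Cl)c1`, and how high is the barrier of this step from one setting of the calculation to the next?

As drawn in the reactant, N5 carries three groups: the trimethylsilyl group through Si9, a chlorophenyl ring, and the formyl group through C6. The chlorine stands meta to the ring carbon bound to N5. C6 bears one hydrogen and is doubly bonded to O8, and O8 has no other neighbour. Si9 carries its three methyl groups and has N5 as its fourth partner. N5 and O8 are thus both neighbours of C6, and Si9 is bound to one of them.

The product holds the same atoms, joined differently: Si9 is bound to O8, O8 is singly bonded to C6, and C6 is doubly bonded to N5, which has the ring as its other neighbour. Reactant and product are therefore isomers, and neither bears a formal charge.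

Counting bonds settles what the step has to do. Si9 exchanges N5 for O8 as its fourth partner: Si9-O8 forms and Si9-N5 breaks. C6 keeps its three neighbours, the hydrogen, N5 and O8, and the change there lies in the bond orders alone: N5-C6 rises to a double bond and C6-O8 drops to a single bond. One bond forms, one bond breaks and two change their order. The three methyl groups, the ring and the chlorine stay bonded as they were, and so does the hydrogen on C6. The step is a transfer of the silyl group between the two atoms bound to C6.

Each number in a solvent rests on single points at the gas-phase geometries, in electronic energy at B3LYP-D3(BJ)/def2-SVP, and is set against the gas phase; the barrier is counted from the minimum at the reactant end of the path; up to 0.5 kcal/mol counts as about the same.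

For the transfer of Si9 from N5 to O8 the calculation gives a barrier of 20.1 kcal/mol in the gas phase.

Acetonitrile raises the barrier by 0.8 kcal/mol in the conductor-like model and raises it by 0.2 kcal/mol in SMD: the second counts as about the same as in the gas phase.

Toluene raises the barrier by 0.4 kcal/mol in the conductor-like model and raises it by 0.1 kcal/mol in SMD: both count as about the same as in the gas phase.

Between the two solvents in the conductor-like model the barrier differs by 0.4 kcal/mol, which counts as about the same.

By charge is meant the IAO charge.

The labelled atoms are, as drawn, the silicon Si9 of the trimethylsilyl group, the nitrogen N5 that carries the chlorophenyl ring, the formyl carbon C6 and its oxygen O8; at them Si9-O8 forms, Si9-N5 breaks, N5-C6 rises to a double bond and C6-O8 drops to a single bond.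

At the transition state the labelled atoms bear about as much charge, signs aside, as at the reactant end of the path.

In every 100 steps computed alike whose labelled atoms bear about as much charge, signs aside, at the transition state, acetonitrile in the conductor-like model lowers the barrier in 46, raises it in 18 and leaves it about the same in 36: this step belongs to the 18 with the higher barrier; in SMD acetonitrile leaves this step's barrier about the same.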